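In the reaction `COC(=O)C[NH+:9](CC(=O)OC)[BH3-:4].[CH2:1]=[O:5]>>COC(=O)C[N:9](CC(=O)OC)[BH2:4].[CH3:1][OH:5]`, how high is the barrier, and how far does it differ from one setting of the calculation to another?

Let us begin with the bonds that have to be made and broken. H9-O5 and H4-C1 have to form, H9-N9 and B4-H4 have to break, and C1-O5 drops to a single bond. That makes two bonds formed and two broken in the same step.

Now read each partner as drawn. The first is a boron-nitrogen adduct: N9 carries H9, B4 and two methylene arms, and each arm ends in a methyl ester group. B4 carries three hydrogens, and H4 is one of them. The formal charges stand on these two atoms, plus on N9 and minus on B4. The second partner is formaldehyde, with C1 and O5 joined by a double bond and two hydrogens on C1.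

Next, trace the two named hydrogens. H9 leaves N9 and ends up on O5. H4 leaves B4 and ends up on C1. Each hydrogen therefore arrives at one end of the carbon-oxygen double bond, and that bond is a single bond in the product.

One product is methanol: C1 bears three hydrogens, and O5 bears the former H9. In the other product, N9 has three neighbours, B4 and the two arms, and B4 has two hydrogens. Both atoms are drawn with no formal charge. B4-N9 is drawn as a single bond on both sides of the arrow. No bond in the two ester arms changes in this step.

The structures tell us this much and leave the height of the barrier open, so now we turn to the calculation.

Energies are electronic, at B3LYP-D3(BJ)/def2-SVP; the barrier is counted from the complex of the two partners; each number in a solvent rests on single points at the gas-phase geometries and is set against the gas phase; 0.5 kcal/mol or less counts as about the same.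

For the step as drawn, the calculation gives a barrier of 8.9 kcal/mol in the gas phase.

With the conductor-like model, acetonitrile raises the barrier by 1.6 kcal/mol; toluene raises it by 0.9 kcal/mol.

With SMD, acetonitrile raises the barrier by 1.9 kcal/mol; toluene raises it by 0.5 kcal/mol: the second counts as about the same as in the gas phase.

For each solvent the two continuum models, the conductor-like one and SMD, give barriers within 0.5 kcal/mol of each other.

The charges are IAO charges.

The named atoms are N9 and B4 of the adduct, H9 on N9, H4 on B4, and C1 and O5 of formaldehyde, and at them H9-O5 and H4-C1 form, H9-N9 and B4-H4 break, and C1-O5 drops to a single bond.

At the transition state the named atoms bear about as much charge, signs aside, as at the reactant end of the path.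

Of every 100 steps computed alike whose named atoms bear about as much charge, signs aside, at the transition state, acetonitrile in the conductor-like model lowers the barrier in 51, leaves it about the same in 33 and raises it in 16: this step is one of the 16 with the higher barrier; in SMD acetonitrile raises this step's barrier.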